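I start with what is drawn. The reactant is `[H]/N=[CH:3]/[N+:4](=[CH:5]/C)[CH-:9]C`. N4 carries the positive charge and has three carbon neighbours. One is C3, a carbon with one hydrogen that is doubly bonded to an imine nitrogen bearing a hydrogen. One is C5, doubly bonded to N4 and bearing a methyl group. One is C9, the carbon with the negative charge, also bearing a methyl group. So the two charged atoms sit next to each other, and C3 and C9 are both attached to N4.

Now the product, `[H]/N=[CH:3]/[CH:9](C)/[N:4]=[CH:5]\C`. C3 is no longer on N4. It is on C9. The imine carbon has moved from the nitrogen to the neighbouring carbon, and both formal charges are gone. I write the changes down. C9-C3 forms. C3-N4 breaks. C9 stays bonded to N4 throughout, and N4 keeps its drawn double bond to C5.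

My questions are these. Where on the path does the transition state lie? How high is it? Do the two bonds change together or one after the other?

I need conventions in place to read what comes. On bonding, bond orders are Wiberg bond orders in the IAO basis. On energies, the level is B3LYP-D3(BJ)/def2-SVP in the gas phase and the energies are given in electronic energy, unless something else is named; a barrier is counted from the minimum at the reactant end of the path.

I walk the path from the reactant end. My opening stop is near the start of the stretch. There I look at the distance between C9 and C3, and at how firmly C3 is still held by N4. In the calculation, at 25% of the stretch of the path in which the bonds change the electronic energy at B3LYP-D3(BJ)/def2-SVP in the gas phase is 19.6 kcal/mol above the minimum at the reactant end of the path, with C9-C3 at 2.00 Å (bond order 0.26), C3-N4 at 1.44 Å (0.93).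

Next I want the top. Where is it? The computed path says that the transition state lies at 41% of the stretch of the path in which the bonds change. How high is it? The climb comes out as a 24.4 kcal/mol barrier in electronic energy above the minimum at the reactant end of the path at B3LYP-D3(BJ)/def2-SVP in the gas phase. A single-point energy on the same geometry yields a 21.9 kcal/mol barrier in electronic energy above the minimum at the reactant end of the path at ωB97M-V/def2-TZVP//B3LYP-D3(BJ)/def2-SVP in the gas phase.

Now the sequence of the two bonds. I have one bond being made and one being given up, both at C3. Which of them moves ahead? As for the order, along the path C3-N4 lags behind C9-C3.

What remains is the product end. I look at the same two contacts again, C3 to C9 and C3 to N4, and at the energy against the starting minimum. The optimised path shows that at 99% of the stretch of the path in which the bonds change the electronic energy at B3LYP-D3(BJ)/def2-SVP in the gas phase is 15.5 kcal/mol below the minimum at the reactant end of the path, with C9-C3 at 1.54 Å (bond order 0.94), C3-N4 at 2.12 Å (0.07).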